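`CC(=O)[C@H:7]1[CH:3]=[CH:4][CH2:8][C:9](=O)[O:6]1>>CC(=O)/[CH:7]=[CH:3]/[CH:4]=[CH2:8].O=[C:9]=[O:6]`

`N#Cc1ccc([C@@H:7]2[CH:3]=[CH:4][CH2:8][C:9](=O)[O:6]2)cc1>>N#Cc1ccc(/[CH:7]=[CH:3]/[CH:4]=[CH2:8])cc1.O=[C:9]=[O:6]`

The two reactions shown share their class: either one, taken from left to right as drawn, is a retro-hetero-Diels-Alder loss of carbon dioxide from a 3,6-dihydro-2-pyranone to a diene.

Both reactions have one molecule on the left-hand side and two on the right-hand side. The one molecule holds a six-membered ring with one ring oxygen, a carbonyl group on a ring carbon next to that oxygen, and one carbon-carbon double bond. The two molecules on the right-hand side are an open-chain diene and carbon dioxide. The carbon dioxide consists of C9, O6 and the oxygen of the carbonyl group on C9; the chain of the diene runs C7, C3, C4, C8. The ring is gone on the right-hand side: C8-C9 breaks and C7-O6 breaks. C3-C7 rises to a double bond, C8-C4 rises to a double bond and O6-C9 rises to a double bond, while C4-C3 drops to a single bond.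

The one group that is changed stands on C7. In the acetyl member it is an acetyl group, bonded to C7 through its carbonyl carbon. In the 4-cyanophenyl member it is a benzene ring, bonded to C7 through one ring carbon and bearing a cyano group on the ring carbon opposite. C7 is itself an atom whose bonds change, and the group sits directly on it on each side: on the left-hand side C7 is the ring carbon that bears O6 and C3, and on the right-hand side it is the diene carbon at the end opposite the methylene end C8.

One definition serves both members: right-hand side less left-hand side, taken between the separate, relaxed molecules of the two sides; only the level changes; the reaction energies stay electronic and in the gas phase; the same structures, those optimised at B3LYP-D3(BJ)/def2-SVP, are used at both levels; reaction energies are ranked with their signs, the more negative being the lower, and not ranked at 1.0 kcal/mol or less apart. At M06-2X/def2-TZVP the reaction energy of the acetyl member is -1.4 kcal/mol and that of the 4-cyanophenyl member -3.6 kcal/mol; the 4-cyanophenyl member's reaction energy is the lower of the two, by 2.2 kcal/mol. For the reaction energy at ωB97M-V/def2-TZVP the calculation returns -1.1 kcal/mol for the acetyl member and -2.3 kcal/mol for the 4-cyanophenyl member, so that the 4-cyanophenyl member lies 1.2 kcal/mol lower. The difference, the 4-cyanophenyl member's reaction energy less the acetyl member's, is what a formal exchange would cost or give: the 4-cyanophenyl member's reaction forwards together with the acetyl member's backwards. Between M06-2X/def2-TZVP and ωB97M-V/def2-TZVP the shifts in reaction energy are +0.3 kcal/mol for the acetyl member, +1.3 kcal/mol for the 4-cyanophenyl member; the difference reads -2.2 kcal/mol at M06-2X/def2-TZVP and -1.2 kcal/mol at ωB97M-V/def2-TZVP and so changes by 1.0 kcal/mol. For this class the count runs over 387 pairs, which draw on 306 reactions: a reaction energy shifts by 0.3 kcal/mol in the median, a difference by 0.3 kcal/mol (sizes only); eight in ten differences change by 0.6 kcal/mol at most; for the 272 pairs that can be ranked at M06-2X/def2-TZVP, the ranking at ωB97M-V/def2-TZVP is the same in 255, reversed in none and too close to call in 17; this pair was itself counted. For a pair of the class that was not counted, carry the difference at M06-2X/def2-TZVP over unchanged; eight times out of ten the difference at ωB97M-V/def2-TZVP lies within 0.6 kcal/mol of that; the lower member stays the lower in 255 of 272 pairs that can be ranked; in this class one reaction energy alone shifts no more than a difference changes: 0.3 kcal/mol against 0.3 kcal/mol in the median; the counts compare one setting with the other and give no verdict on either level. In this pair the difference changes by 1.0 kcal/mol, outside the rule's 0.6 kcal/mol; the 4-cyanophenyl member stays the lower member, at M06-2X/def2-TZVP and at ωB97M-V/def2-TZVP.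

How often such an estimate holds was counted on some computed cases of the class; for further cases it may hold less often.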